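Start with the drawing, which is where anyone planning this reaction would start. The azide `COC(=O)[N:1]=[N+:2]=[N-:7]` carries the ester group on N1, the nitrogen at one end of the chain; N2 sits in the middle and N7 is the bare terminal nitrogen. The alkyne `[CH:4]#[C:5]C(F)F` carries the difluoromethyl group on C5, and C4 at the other end has only a hydrogen. So each partner has one end with a group on it and one end without, and a chemist wants to know which end meets which.

That gives a fork with two branches. The path named substituted carbon at substituted nitrogen, drawn as `COC(=O)[N:1]=[N+:2]=[N-:7].FC(F)[C:5]#[CH:4]>>COC(=O)[n:1]1[n:2][n:7][cH:4][c:5]1C(F)F`, forms N1-C5 and N7-C4. It puts the ester group and the difluoromethyl group on neighbouring ring atoms of `COC(=O)n1nncc1C(F)F`. The path named substituted carbon at terminal nitrogen, drawn as `COC(=O)[N:1]=[N+:2]=[N-:7].FC(F)[C:5]#[CH:4]>>COC(=O)[n:1]1[n:2][n:7][c:5](C(F)F)[cH:4]1`, forms N1-C4 and N7-C5. In its product `COC(=O)[n:1]1[cH:4][c:5](C(F)F)[n:7][n:2]1`, C4 and its hydrogen stand between N1 and C5. Either way the product has a five-membered ring with three nitrogens in a row.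

The forecaster thought that the ester group would make the azide electron-poor and, mistakenly, that it would leave N1 the most electrophilic site, whereas the electrophilic end of an azide is the terminal nitrogen, here N7. It reasoned that the filled orbital of the alkyne would have its larger lobe on C4, because the inductive pull of the difluoromethyl group would shrink density at C5. The forecaster reasoned that N1 should therefore pair with C4 and N7 with C5. The forecaster argued that joining N1 to C5 would push the two groups into each other and would cost extra energy. The forecaster expected that the path of substituted carbon at terminal nitrogen would have the lower barrier.

Unless something else is named, an energy here is an electronic energy at ωB97M-V/def2-TZVP on geometries from B3LYP-D3(BJ)/def2-SVP in the gas phase and a barrier is counted from the separated molecules. The blind forecast that the substituted carbon at terminal nitrogen path would have the lower barrier does not hold: the barrier in electronic energy above the separated molecules at ωB97M-V/def2-TZVP//B3LYP-D3(BJ)/def2-SVP in the gas phase on the substituted carbon at terminal nitrogen path, 19.3 kcal/mol, and that on the substituted carbon at substituted nitrogen path, 19.3 kcal/mol, are about the same. The barrier in electronic energy above the separated molecules at ωB97M-V/def2-TZVP//B3LYP-D3(BJ)/def2-SVP in the gas phase of the substituted carbon at substituted nitrogen path and that of the substituted carbon at terminal nitrogen path lie 0.0 kcal/mol apart, which counts as about the same. The substituted carbon at terminal nitrogen path and the substituted carbon at substituted nitrogen path lie too close to name a winner.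

What do the two transition states look like? Charges are IAO charges and bond orders are Wiberg bond orders in the IAO basis, at B3LYP-D3(BJ)/def2-SVP. On the position along the path, the transition state is early in both paths. The two paths are about the same in the mean share of their change in bond order that the two forming bonds have made, the charge on N1 and the charge on N7, all at the transition state.

The next thing to compare is the balance between the two forming bonds of each ring. The synchronicity at the transition state of the substituted carbon at substituted nitrogen path, 0.93, is smaller than that at the transition state of the substituted carbon at terminal nitrogen path, 0.99. At the transition state of the substituted carbon at terminal nitrogen path, N1-C4 and N7-C5 are about equally far along.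

The two alkyne carbons are worth a look as well. The calculation has a charge of -0.12 e on C4 at the transition state of the substituted carbon at terminal nitrogen path and a charge of -0.09 e on C5. On the rival path, C4 and C5 show a charge of -0.18 e on C4 at the transition state of the substituted carbon at substituted nitrogen path and a charge of -0.02 e on C5.

Each path ends at its drawn product, and the two products are ring isomers. The reaction energy in electronic energy between the separate, relaxed molecules of the two sides at ωB97M-V/def2-TZVP//B3LYP-D3(BJ)/def2-SVP in the gas phase on the substituted carbon at terminal nitrogen path, -70.8 kcal/mol, is lower than that on the substituted carbon at substituted nitrogen path, -68.5 kcal/mol.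

For a second look at the barriers, the barrier in electronic energy above the separated molecules at B3LYP-D3(BJ)/def2-SVP in the gas phase on the substituted carbon at terminal nitrogen path, 12.7 kcal/mol, and that on the substituted carbon at substituted nitrogen path, 12.4 kcal/mol, are about the same.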